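`CC/[CH:4]=[N+:9](/C)[O-:7].C[Se][CH:3]=[CH2:1]>>CC[C@@H:4]1[N:9](C)[O:7][C@H:3]([Se]C)[CH2:1]1`

`CC/[CH:4]=[N+:9](/C)[O-:7].C[CH:3]=[CH2:1]>>CC[C@@H:4]1[N:9](C)[O:7][C@H:3](C)[CH2:1]1`

As drawn, from left to right, either reaction is a 1,3-dipolar cycloaddition of a nitrone to an alkene.

One change between the two structures: the group on C3 is methylseleno in the methylseleno member and methyl in the methyl member. The nitrone is the same molecule in both. Its C4 is double-bonded to N9, and N9 is single-bonded to O7, with a formal plus charge on N9 and a formal minus charge on O7. C4 also carries an ethyl group and a hydrogen, and N9 carries a methyl group. The alkene is methyl vinyl selenide in the methylseleno member and propene in the methyl member. In each, C1 is the bare methylene end and C3 is the substituted carbon. The bond changes are the same for both members: C4-C1 forms and O7-C3 forms, while C4-N9 drops to a single bond and C1-C3 drops to a single bond. No bond breaks outright in the drawing. The changed group sits on C3, an atom of the new O7-C3 bond. Each product is an isoxazolidine, a neutral five-membered ring of O7, N9, C4, C1 and C3, with the ethyl group on C4, the methyl group on N9 and the varied group on C3.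

A gap is called only where it is larger than 1.0 kcal/mol; the barriers are given in electronic energy, in the gas phase; the geometries come from B3LYP-D3(BJ)/def2-SVP for both levels; for either member a barrier is the height above the separated molecules. At B3LYP/def2-SVP the calculation gives 15.6 kcal/mol for the methylseleno member and 16.3 kcal/mol for the methyl member: 0.7 kcal/mol apart, and so too close to call. For the methylseleno member the barrier at B3LYP-D3(BJ)/def2-SVP is 7.0 kcal/mol, for the methyl member it is 8.5 kcal/mol; between the two lies a gap of 1.5 kcal/mol, the methylseleno member being the lower. The change from B3LYP/def2-SVP to B3LYP-D3(BJ)/def2-SVP moves the methylseleno member's barrier by -8.6 kcal/mol and the methyl member's by -7.8 kcal/mol: the gap (the methyl member's barrier less the methylseleno member's) goes from +0.7 kcal/mol to +1.5 kcal/mol and so moves by 0.8 kcal/mol. Across 348 counted pairs of 443 reactions in this class, the same change of level moves a barrier by 8.8 kcal/mol in the median and a pair's gap by 0.5 kcal/mol, sizes without sign; eight of ten gaps move by 0.9 kcal/mol or less; the order that is called at B3LYP/def2-SVP, in 245 pairs, stands at B3LYP-D3(BJ)/def2-SVP in 228, is turned round in none and is too close to call in 17; the class's count takes in this pair too. Where a further pair of the class comes in, the gap at B3LYP-D3(BJ)/def2-SVP is estimated as the gap at B3LYP/def2-SVP, plus or minus 0.9 kcal/mol in eight cases of ten; against a gap's 0.5 kcal/mol, a barrier's own median move is 8.8 kcal/mol: twice as much or more; what is counted is what the change of level does to a pair's gap, not the error of either level. This pair's own move of the gap, 0.8 kcal/mol, lies within the 0.9 kcal/mol that covers eight cases of ten; the order of the two is too close to call at B3LYP/def2-SVP and called at B3LYP-D3(BJ)/def2-SVP, with the methylseleno member the lower.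

How often such an estimate holds was counted on some computed cases of the class; for further cases it may hold less often.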